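Which groups sit on the reacting atoms? The starting molecule, `O=[c:7]1[o:8][n:1][c:9](-[c:2]2ccccn2)[o:4]1`, holds a five-membered ring of C7, O8, N1, C9 and O4. C7 carries an exocyclic carbonyl oxygen. C9 carries a pyridyl ring through C2, the ring carbon next to the pyridine nitrogen. N1 lies between O8 and C9.

What does the step do to this ring? It is drawn as `O=[c:7]1[o:8][n:1][c:9](-[c:2]2ccccn2)[o:4]1>>O=[C:7]=[O:8].c1cc[c:2]([N:1]=[C:9]=[O:4])nc1`.

The step drawn here, read from left to right, is a loss of carbon dioxide from a dioxazolone to an isocyanate (the Lossen type).

Which bonds must change? N1-O8 breaks, C7-O4 breaks and C2-C9 breaks, and C2-N1 forms. In the products, O8-C7 rises to a double bond in carbon dioxide. C9-O4 rises to a double bond in the isocyanate.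

How high should the barrier be? The forecaster pictured C2 sliding toward N1 during the loss of carbon dioxide. It reasoned that the migrating group would relieve the electron deficiency developing on N1. The forecaster thought a somewhat electron-poor pyridyl group would slow the migration a little. It argued that the weak nitrogen-oxygen bond and the stable carbon dioxide should hold the barrier down.

How should the energy of the whole step come out? The forecaster expected the step to release energy, and it reasoned that two very stable products would replace a ring with a weak nitrogen-oxygen bond.

What height does the saddle point have? For everything that comes next, the level is ωB97M-V/def2-TZVP//B3LYP-D3(BJ)/def2-SVP in the gas phase and the energies are given in electronic energy, unless something else is named; a barrier is counted from the reactant at its lowest located minimum. The calculation finds a barrier in electronic energy above the reactant at its lowest located minimum at ωB97M-V/def2-TZVP//B3LYP-D3(BJ)/def2-SVP in the gas phase that comes to 44.8 kcal/mol. The blind forecast of 31.0 kcal/mol for the barrier in electronic energy above the reactant at its lowest located minimum at ωB97M-V/def2-TZVP//B3LYP-D3(BJ)/def2-SVP in the gas phase was 13.8 kcal/mol too low.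

What happens to that figure in other kinds of energy? Zero-point energy is the energy of vibration that a molecule keeps even at absolute zero. With it in place, the climb appears as a barrier in electronic energy with zero-point energy above the reactant at its lowest located minimum at ωB97M-V/def2-TZVP//B3LYP-D3(BJ)/def2-SVP in the gas phase that comes to 41.5 kcal/mol. Enthalpy brings a barrier in enthalpy above the reactant at its lowest located minimum at ωB97M-V/def2-TZVP//B3LYP-D3(BJ)/def2-SVP in the gas phase that comes to 42.3 kcal/mol. The next entry is a barrier in free energy (harmonic, 1 atm) above the reactant at its lowest located minimum at ωB97M-V/def2-TZVP//B3LYP-D3(BJ)/def2-SVP in the gas phase that comes to 40.4 kcal/mol. Its counterpart for the other standard state is a barrier in free energy (harmonic, 1 M) above the reactant at its lowest located minimum at ωB97M-V/def2-TZVP//B3LYP-D3(BJ)/def2-SVP in the gas phase that comes to 40.4 kcal/mol. A further treatment brings a barrier in free energy (low modes after Grimme, 1 atm) above the reactant at its lowest located minimum at ωB97M-V/def2-TZVP//B3LYP-D3(BJ)/def2-SVP in the gas phase that comes to 40.7 kcal/mol. Beside it stands a barrier in free energy (low modes after Grimme, 1 M) above the reactant at its lowest located minimum at ωB97M-V/def2-TZVP//B3LYP-D3(BJ)/def2-SVP in the gas phase that comes to 40.7 kcal/mol.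

What do other methods say about the same structures? The barrier in electronic energy above the reactant at its lowest located minimum in the gas phase, always with the saddle point and the minima on both sides as optimised at B3LYP-D3(BJ)/def2-SVP, comes to 41.5 kcal/mol at B3LYP-D3(BJ)/def2-SVP, 41.1 kcal/mol at B3LYP/6-31G(d), 49.2 kcal/mol at PBE0-D3(BJ)/def2-SVP, 46.7 kcal/mol at PBE0-D3(BJ)/def2-TZVP and 44.8 kcal/mol at ωB97M-V/def2-TZVP. First, set against B3LYP-D3(BJ)/def2-SVP, B3LYP/6-31G(d)//B3LYP-D3(BJ)/def2-SVP moves the barrier, counted from the reactant at its lowest located minimum, by 0.4 kcal/mol, which counts as about the same, both in electronic energy in the gas phase. Next, set against B3LYP-D3(BJ)/def2-SVP, PBE0-D3(BJ)/def2-SVP//B3LYP-D3(BJ)/def2-SVP raises the barrier, counted from the reactant at its lowest located minimum, by 7.7 kcal/mol, both in electronic energy in the gas phase. Finally, set against B3LYP-D3(BJ)/def2-SVP, PBE0-D3(BJ)/def2-TZVP//B3LYP-D3(BJ)/def2-SVP raises the barrier, counted from the reactant at its lowest located minimum, by 5.2 kcal/mol, both in electronic energy in the gas phase.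

Where does the step lead? The path ends with a reaction energy in electronic energy between the minima at the two ends of the path at ωB97M-V/def2-TZVP//B3LYP-D3(BJ)/def2-SVP in the gas phase that comes to -48.1 kcal/mol. Beside it stands a reaction energy in electronic energy between the minima at the two ends of the path at B3LYP-D3(BJ)/def2-SVP in the gas phase that comes to -53.6 kcal/mol. The products, once apart, show a reaction energy in electronic energy between the separate, relaxed molecules of the two sides at ωB97M-V/def2-TZVP//B3LYP-D3(BJ)/def2-SVP in the gas phase that comes to -44.5 kcal/mol. The blind forecast of -45.0 kcal/mol for the reaction energy in electronic energy between the separate, relaxed molecules of the two sides at ωB97M-V/def2-TZVP//B3LYP-D3(BJ)/def2-SVP in the gas phase was 0.5 kcal/mol too low, which counts as a hit.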